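Look at the two structures the way the forecaster did, with no number in hand. The forecaster thought at once of a four-membered ring of reacting atoms, closed in a single event. The forecaster reasoned that an alkene pushing itself into a carbon-nitrogen single bond in this way should demand a great deal of energy, since that bond would have to be stretched before the two new bonds could give anything back.

Let me name the players before we go on: partner A is `N[C:5](=O)[N:9](O)O`, which bears C5 and N9, and partner B is `[CH2:8]=[CH:1]C`, which bears C1 and C8. What must happen can be read off the drawings. C8-C5 forms, C1-N9 forms, and N9-C5 breaks. The product is `C[CH:1]([CH2:8][C:5](N)=O)[N:9](O)O`, with the methyl group still on C1.

What did the forecaster think would soften the cost? It reasoned that the two oxygens on N9 should pull the breaking bond toward an uneven split, so that the nitrogen could leave with its electron pair and then attack C1. The forecaster argued that the methyl group on C1 would steady positive character at that carbon, and that this should take a little off the climb. Even with these two helps the forecaster expected a climb out of ordinary thermal reach.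

And the geometry? The forecaster pictured the breaking bond as stretched but still intact at the top of the climb. It expected the new bond from C1 to nitrogen to be still long there. The forecaster judged bond breaking to be about midway and bond making to be in progress, and it assumed that the product would lie only a little below the reactants. From this the forecaster concluded that the transition state should sit in the middle of the path.

Now to the calculation, geometry before energy. At the saddle point the calculation gives lengths of 2.05 Å for C8-C5 and 2.02 Å for C1-N9 and 1.59 Å for N9-C5 at the transition state. Where did the breaking bond start? The calculation gives N9-C5 at 1.43 Å at the reactant end of the path. Where does the new bond to nitrogen end? The calculation puts C1-N9 at 1.48 Å at the product end of the path.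

How far has each bond come? You need a convention for that question: by bond order is meant the Wiberg bond order in the IAO basis, by charge the IAO charge, at B3LYP-D3(BJ)/def2-SVP. With that settled, C8-C5 stands at 43% of its change in bond order at the transition state, and C1-N9 stands at 37% of its change in bond order. For the bond that must go, N9-C5 stands at 26% of its change in bond order. Over the whole set, on average the three forming and breaking bonds stand at 35% of their change in bond order. As for the sequence, along the path C8-C5 changes before N9-C5, and along the path C1-N9 changes before N9-C5. On the overall form of the route, the path has a single stage.

Does charge pass between the two molecules? According to the calculation, partner B has given up 0.09 e of charge at the transition state.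

Now you need the energies, and again a convention comes with them: unless something else is named, an energy here is an electronic energy at ωB97M-V/def2-TZVP on geometries from B3LYP-D3(BJ)/def2-SVP in the gas phase, and a barrier is counted from the complex of the two partners. How high is the climb? The calculation gives a barrier of 46.2 kcal/mol in electronic energy above the complex of the two partners at ωB97M-V/def2-TZVP//B3LYP-D3(BJ)/def2-SVP in the gas phase. And the far side of the hill? There the calculation gives a reaction energy of -21.9 kcal/mol in electronic energy between the minima at the two ends of the path at ωB97M-V/def2-TZVP//B3LYP-D3(BJ)/def2-SVP in the gas phase. At this level, and between those minima, the product lies further below the reactants than the forecaster assumed.

That leaves the reckoning, item by item. On the barrier: the blind forecast of 50.0 kcal/mol for the barrier in electronic energy above the complex of the two partners at ωB97M-V/def2-TZVP//B3LYP-D3(BJ)/def2-SVP in the gas phase came out 3.8 kcal/mol too high. On the bond from C1 to nitrogen: the blind forecast of 2.15 Å for C1-N9 at the transition state came out 0.13 Å too long, which counts as a hit. On the bond that is given up: the forecast of 1.85 Å for N9-C5 came out 0.26 Å too long. On the place of the saddle point along the path: the blind forecast that the transition state would be central does not hold: the transition state is early.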